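Question: for the step below, how high is the barrier, how long are the two changing bonds at the transition state, and where on the path does that transition state stand?

The forecaster could see the structures, the bonds that change, the level, the medium and what was asked, and it could see no number of the calculation. The step as drawn is `c1cc[n:3]cc1.CC[C@@H:1](C)[Cl:5]>>CC[C@H:1](C)[n+:3]1ccccc1.[Cl-:5]`. As drawn, from left to right, this step is a Menshutkin-type alkylation of an azine at nitrogen by an alkyl halide. Partner A is `c1cc[n:3]cc1`, which bears N3, and partner B is `CC[C@@H:1](C)[Cl:5]`, which bears C1 and Cl5. C1 carries a hydrogen, a methyl group, an ethyl group and Cl5, and N3 is the ring nitrogen of partner A. N3-C1 forms and C1-Cl5 breaks in this step. Two neutral molecules stand on the left, and the right side holds a ring cation with its formal charge on N3, beside a chloride ion.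

From these structures the forecaster reasoned that the methyl and ethyl groups on C1 would impede the approach of N3. It thought that the same two groups would also help a partial positive charge on C1. The forecaster judged that the hindrance would weigh slightly heavier. It judged partner A to be a neutral nucleophile of moderate strength. The forecaster assumed that the continuum would stabilise the charge-separated transition state and products. It concluded that the step should still be fairly endothermic because a continuum alone should stabilise the separated chloride poorly. From a neutral nucleophile, a secondary chloride and this separation of charge, the forecaster inferred its figure for the barrier.

For the geometry, the forecaster expected C1-Cl5 to be clearly stretched at the transition state. It expected N3-C1 to stand there at a distance still above its length in the product. The forecaster reasoned that an endothermic, charge-separating step should place the transition state toward the product side. It pictured the leaving group extended and the new bond advanced, and it concluded that the transition state would be late.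

Turning to the calculation, what follows is electronic energy at B3LYP-D3(BJ)/ma-def2-SVP (with p functions on hydrogen) in a conductor-like polarizable continuum model of acetonitrile wherever nothing else is named, with each barrier counted from the separated molecules; the geometries were optimised in that medium too. The search ends at a saddle point with a single imaginary frequency of 314i cm-1. How high does it stand? The computed answer is a barrier in electronic energy above the separated molecules at B3LYP-D3(BJ)/ma-def2-SVP (with p functions on hydrogen) in a conductor-like polarizable continuum model of acetonitrile that comes to 11.7 kcal/mol. The blind forecast of 26.0 kcal/mol for the barrier in electronic energy above the separated molecules at B3LYP-D3(BJ)/ma-def2-SVP (with p functions on hydrogen) in a conductor-like polarizable continuum model of acetonitrile lies 14.3 kcal/mol over the calculated value. Over the whole step the calculation has a reaction energy of -22.3 kcal/mol in electronic energy between the separate, relaxed molecules of the two sides at B3LYP-D3(BJ)/ma-def2-SVP (with p functions on hydrogen) in a conductor-like polarizable continuum model of acetonitrile. The blind forecast that the step would be fairly endothermic does not hold at this level.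

Next come the distances. The breaking bond starts from C1-Cl5 at 1.87 Å at the reactant end of the path. The optimised geometry then has C1-Cl5 at 2.48 Å at the transition state. The forecast of 2.35 Å for C1-Cl5 is 0.13 Å shorter than the calculated value and counts as a hit. The new bond ends as N3-C1 at 1.50 Å at the product end of the path. Back on the saddle point, the optimised geometry has N3-C1 at 2.38 Å at the transition state. The forecast of 2.10 Å for N3-C1 is 0.28 Å shorter than the calculated value.

The frontier orbitals of the separated partners come next. The gap from the HOMO of partner A to the LUMO of partner B, 7.5 eV, is larger than the gap from the HOMO of partner B to the LUMO of partner A, 7.0 eV.

What remains is the look of the saddle point, and charges and bond orders describe it. By bond order is meant the Wiberg bond order in the IAO basis, by charge the IAO charge. The atom that leaves has -0.22 e on Cl5 at the reactant end of the path, against -0.71 e on Cl5 at the transition state. The attacking atom has -0.33 e on N3 at the reactant end of the path, against -0.23 e on N3 at the transition state. Partner A has given up 0.17 e of charge at the transition state, and partner B has taken up 0.17 e of charge at the transition state.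

How far have the two bonds come? The optimised geometry has a bond order of 0.21 for N3-C1 at the transition state, beside a bond order of 0.38 for C1-Cl5. N3-C1 has covered 23% of the way to its product bond order. C1-Cl5 has covered 59% of the way to its product bond order. On average the two forming and breaking bonds stand at 41% of their change in bond order. C1-Cl5 is further along than N3-C1 at the transition state. Along the path the bonds change in one stage. The blind forecast that the transition state would be late does not hold: the transition state is central. With the geometries unchanged, a better level, ωB97M-V/def2-TZVP, gives this step a barrier of 19.7 kcal/mol and a reaction energy of -12.0 kcal/mol.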